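The forecaster in this case had the drawn structures, the bonds that change, the level, the medium and the question asked; it had no number from the calculation. The reaction as drawn is `CO[CH:8]=[C:9]=O.CC[C:4](C)=[C:2]=O>>CC[C@@:4]1(C)[C:9](=O)[C@H:8](OC)[C:2]1=O`. As drawn, from left to right, this step is a [2+2] cycloaddition of two ketenes to a cyclobutane-1,3-dione. Partner A is `CO[CH:8]=[C:9]=O`, which bears C8 and C9, and partner B is `CC[C:4](C)=[C:2]=O`, which bears C2 and C4. Partner A carries a methoxy group on C8, next to the carbonyl carbon C9. Partner B carries an ethyl and a methyl group on C4, next to the carbonyl carbon C2. The new bonds C8-C2 and C9-C4 form. C8-C9 and C4-C2 are drawn double in the reactants and drop to single bonds in the product. The product as drawn has a four-membered ring carrying two ketone groups.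

The forecaster reasoned that the methoxy group would donate electron density into C8 and make it the nucleophilic end of partner A, but that reason is mistaken: methoxy pushes π density toward the far carbon, C9, and C8 is the nucleophilic end because of the ketene's own polarisation. It reasoned that the ethyl and methyl groups would push density toward C4 and leave C2 as the most electrophilic site of partner B. The natural first contact should therefore be C8 attacking C2. The forecaster expected C9-C4 to develop only once that first bond had built up negative charge on the fragment from partner B. For the barrier, the forecaster reasoned that the cumulene carbons would have to bend at a moderate cost. It argued that the quaternary carbon C4 would add resistance to the second bond. Following its earlier mistaken premise, the forecaster thought that the methoxy group should offset part of this cost by raising the nucleophilicity of C8. The forecaster pictured C8-C2 as a clear partial bond and C9-C4 as a contact only beginning to bond. The forecaster concluded that a transition state with one bond fairly advanced and the other far from formed would be central on the path.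

The optimised saddle point carries a single imaginary frequency of 243i cm-1. C8-C2 makes up 90% of the stretching of the two forming bonds in the imaginary mode, and C9-C4 makes up 10% of the stretching of the two forming bonds in the imaginary mode. The optimised structure has a C8-C2 distance of 1.79 Å at the transition state. The forecast of 1.90 Å for C8-C2 came out 0.11 Å too long, which counts as a hit. The other forming bond comes with a C9-C4 distance of 2.91 Å. The forecast of 2.60 Å for C9-C4 came out 0.31 Å too short. The path ends at the product with a C8-C2 distance of 1.55 Å at the product end of the path and a C9-C4 distance of 1.55 Å.

For the bonding itself, charges are IAO charges and bond orders are Wiberg bond orders in the IAO basis, at B3LYP-D3(BJ)/def2-SVP. The saddle point shows C8-C2 with a bond order of 0.56 at the transition state and C9-C4 with a bond order of 0.08. The carbon-carbon bonds drawn double in the partners carry C8-C9 with a bond order of 1.25 and C4-C2 with a bond order of 1.51. C8-C2 has covered 62% of the way to its product bond order, while C9-C4 has covered 7% of the way to its product bond order. On average the two forming bonds stand at 35% of their change in bond order. On the overall position of the saddle point along the path, the blind forecast that the transition state would be central does not hold: the transition state is early. Between the partners, partner A has given up 0.37 e of charge at the transition state, and partner B has taken up 0.37 e of charge at the transition state.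

Turning to energies, barriers are counted from the complex of the two partners; unless something else is named they are given in electronic energy, in the gas phase, at ωB97M-V/def2-TZVP//B3LYP-D3(BJ)/def2-SVP. Reaching the saddle point asks each partner to change shape. The electronic distortion energy of partner B at B3LYP-D3(BJ)/def2-SVP in the gas phase, 26.8 kcal/mol, is larger than that of partner A, 8.8 kcal/mol. The calculation finds an electronic interaction energy of -22.8 kcal/mol between the two distorted partners at the transition state at B3LYP-D3(BJ)/def2-SVP in the gas phase. For the step as a whole, the path has a -31.5 kcal/mol reaction energy in electronic energy between the minima at the two ends of the path at ωB97M-V/def2-TZVP//B3LYP-D3(BJ)/def2-SVP in the gas phase. A continuum treatment of the surroundings can be applied as well. Going from the gas phase to the SMD (solvation model based on density) continuum model of toluene at B3LYP-D3(BJ)/def2-SVP, in electronic energy, lowers the barrier, counted from the separated molecules, by 1.2 kcal/mol. Going from the gas phase to the SMD (solvation model based on density) continuum model of acetonitrile at B3LYP-D3(BJ)/def2-SVP, in electronic energy, lowers the barrier, counted from the separated molecules, by 3.5 kcal/mol.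

The height of the saddle point above the complex remains. The barrier in electronic energy above the complex of the two partners in the gas phase, always with the saddle point and the minima on both sides as optimised at B3LYP-D3(BJ)/def2-SVP, comes to 20.9 kcal/mol at B3LYP-D3(BJ)/def2-SVP, 19.8 kcal/mol at B3LYP-D3(BJ)/6-31G(d), 22.6 kcal/mol at M06-2X/6-311+G(d,p), 22.3 kcal/mol at ωB97X-D/6-311+G(d,p) and 22.7 kcal/mol at ωB97M-V/def2-TZVP. The blind forecast of 22.0 kcal/mol for the barrier in electronic energy above the complex of the two partners at ωB97M-V/def2-TZVP//B3LYP-D3(BJ)/def2-SVP in the gas phase came out 0.7 kcal/mol too low, which counts as a hit.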